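`N#CC[C:7]#[N+:5][S-:6].C[C:9](C)=[CH:2]OC(F)(F)F`

What happens to this ring closure when the hydrogen on C7 gives way to a cyanomethyl group?

Let us begin with the drawing of the cyanomethyl member, and take our time over it: `N#CC[C:7]#[N+:5][S-:6].C[C:9](C)=[CH:2]OC(F)(F)F>>C[C:9]1(C)[S:6][N:5]=[C:7](CC#N)[C@H:2]1OC(F)(F)F`. In the second reactant, C2 carries the trifluoromethoxy group and one hydrogen, while C9 carries two methyl groups. In the first reactant the chain runs from C7 through N5 to S6, with the positive formal charge on N5 and the negative one on S6. A methylene carbon stands between C7 and the cyano group. The hydrogen member starts from `[CH:7]#[N+:5][S-:6]` and the same second reactant. The varied group therefore stands on C7 itself, an atom that gains a bond. C7-C2 forms, S6-C9 forms, C7-N5 drops from a triple to a double bond, and C2-C9 drops to a single bond. The product `CC1(C)SN=C(CC#N)[C@H]1OC(F)(F)F` has a five-membered ring.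

Now to what one would expect from these structures. The forecaster reasoned that the second reactant would act as the electron-rich partner and that the dipole would react through its low-lying empty orbital. It expected the cyano group to pull density inductively through the methylene carbon and to lower that orbital. The forecaster thought this pull would make the dipole a better electrophile. It thought a cyanomethyl group on C7 would sit near the oxygen on C2 and need distortion of the dipole. The hydrogen member would have no such contact. The forecaster judged that the cyano arm could rotate away and that the pull would outweigh the contact. The forecaster concluded that the cyanomethyl member would have the lower barrier by a small margin.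

Energies come next. The level is ωB97M-V/def2-TZVP//B3LYP-D3(BJ)/def2-SVP in the gas phase and the energies are given in electronic energy, unless something else is named; a barrier is counted from the separated molecules. The blind forecast that the cyanomethyl member would have the lower barrier holds: the barrier in electronic energy above the separated molecules at ωB97M-V/def2-TZVP//B3LYP-D3(BJ)/def2-SVP in the gas phase for the hydrogen member, 13.2 kcal/mol, is higher than that for the cyanomethyl member, 8.9 kcal/mol. On the size of the gap, the blind forecast of 1.5 kcal/mol for the gap by which the cyanomethyl member would lie below the other, both barriers taken in electronic energy above the separated molecules at ωB97M-V/def2-TZVP//B3LYP-D3(BJ)/def2-SVP in the gas phase, came out 2.8 kcal/mol too small. Between the two members, the barrier in electronic energy above the separated molecules at ωB97M-V/def2-TZVP//B3LYP-D3(BJ)/def2-SVP in the gas phase of the cyanomethyl member lies 4.3 kcal/mol below that of the hydrogen member.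

Let us look at the two transition states. The bond orders are of Wiberg's kind, in the IAO basis, at B3LYP-D3(BJ)/def2-SVP. The transition state is early in both members. The new group stands on one end of C7-C2, and S6-C9 closes at the other end of the dipole. For these two bonds and their balance, the two members are about the same in the mean share of their change in bond order that the two forming bonds have made, the share of its change in bond order that C7-C2 has made, the share of its change in bond order that S6-C9 has made and the synchronicity, all at the transition state.

Then we reach the end of the step, the product side: the reaction energy in electronic energy between the separate, relaxed molecules of the two sides at ωB97M-V/def2-TZVP//B3LYP-D3(BJ)/def2-SVP in the gas phase for the cyanomethyl member, -56.3 kcal/mol, is lower than that for the hydrogen member, -49.8 kcal/mol. A last pair of barriers can stand beside these: the barrier in electronic energy above the separated molecules at B3LYP-D3(BJ)/def2-SVP in the gas phase for the cyanomethyl member, 3.8 kcal/mol, is lower than that for the hydrogen member, 8.3 kcal/mol.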